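How high is the barrier for this step, and how far along are the new bonds at the top of it?

Let us begin with what the forecaster could see and what it could not. It had the structures, the bonds that change, the level, the medium and the question, and it had no number from the calculation. The reaction as drawn is `O=C1CC[N+:8](=[CH2:9])[N-:1]1.Fc1ccc(C[C:6]#[CH:4])cc1>>O=C1CC[N:8]2[CH2:9][CH:4]=[C:6](Cc3ccc(F)cc3)[N:1]12`.

The step drawn here, read from left to right, is a 1,3-dipolar cycloaddition of an azomethine imine to an alkyne.

Partner A is `[CH2:9]=[N+:8]1CCC(=O)[N-:1]1`, which bears N1, N8 and C9, and partner B is `[CH:4]#[C:6]Cc1ccc(F)cc1`, which bears C4 and C6.

Now read the drawing. C9 is the methylene carbon on N8, and N1 is the ring nitrogen next to the carbonyl carbon. C4 is the terminal alkyne carbon, and C6 carries the benzyl group. Two bonds form, C9-C4 and N1-C6. C9-N8 drops to a single bond, and C4-C6 goes from triple to double as drawn.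

The forecaster reasoned that the benzyl group on C6 would hold N1-C6 back. It expected C9-C4 to be the more developed bond at the transition state, with N1-C6 the longer of the two. The forecaster thought that the carbonyl next to N1 would temper the nucleophilicity of that nitrogen and push the barrier up. It also reasoned that the unactivated alkyne would do nothing strong to bring the barrier down. The forecaster thought the step would release a great deal of energy, since two pi bonds would become two sigma bonds. It concluded that the transition state should lie early, with both forming bonds still long. It guessed a length for each forming bond and a height for the barrier.

Now we can turn to the calculation, starting at the saddle point. This structure has a single imaginary frequency of 388i cm-1, and the path runs in one stage.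

The optimised geometry has a C9-C4 distance of 2.13 Å at the transition state. The forecast of 2.22 Å for C9-C4 came out 0.09 Å too long, which counts as a hit.

For the bond to nitrogen, the same geometry has an N1-C6 distance of 2.43 Å. The forecast of 2.45 Å for N1-C6 came out 0.02 Å too long, which counts as a hit.

For scale, the path ends with a C9-C4 distance of 1.51 Å at the product end of the path and an N1-C6 distance of 1.40 Å.

Distances are one measure of progress, and bond orders are another. Bond orders are Wiberg bond orders in the IAO basis and charges are IAO charges, at B3LYP-D3(BJ)/def2-SVP. The saddle point carries a bond order of 0.37 for C9-C4 at the transition state and a bond order of 0.20 for N1-C6. C9-C4 has made 36% of its change in bond order, and N1-C6 has made 19% of its change in bond order. On average the two forming bonds stand at 27% of their change in bond order. The blind forecast that the transition state would be early holds: the saddle point is early.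

As for the sequence, along the path C9-C4 changes before N1-C6. The motion at the saddle point tells a matching part of the story: of the stretching of the two forming bonds in the imaginary mode, C9-C4 makes up 76%.

Next come the orbitals of the two partners. The gap from the HOMO of partner A to the LUMO of partner B at B3LYP-D3(BJ)/def2-SVP, 5.6 eV, is larger than the gap from the HOMO of partner B to the LUMO of partner A at B3LYP-D3(BJ)/def2-SVP, 5.0 eV.

What does it cost to reach this geometry? Here the level is ωB97M-V/def2-TZVP//B3LYP-D3(BJ)/def2-SVP in the gas phase, energies are told in electronic energy with zero-point energy and a barrier is measured from the separated molecules, save where something else is named. The electronic distortion energy of partner B at B3LYP-D3(BJ)/def2-SVP in the gas phase, 10.3 kcal/mol, is smaller than that of partner A, 12.0 kcal/mol. Beside it stands an electronic interaction energy of -21.6 kcal/mol between the two distorted partners at the transition state at B3LYP-D3(BJ)/def2-SVP in the gas phase.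

The step as a whole carries a -56.9 kcal/mol reaction energy at ωB97M-V/def2-TZVP//B3LYP-D3(BJ)/def2-SVP in the gas phase, in electronic energy with zero-point energy, between the separate, relaxed molecules of the two sides.

Last comes the height you asked about: an 8.2 kcal/mol barrier at ωB97M-V/def2-TZVP//B3LYP-D3(BJ)/def2-SVP in the gas phase, in electronic energy with zero-point energy, above the separated molecules. The blind forecast of 19.5 kcal/mol for the barrier in electronic energy with zero-point energy above the separated molecules at ωB97M-V/def2-TZVP//B3LYP-D3(BJ)/def2-SVP in the gas phase came out 11.3 kcal/mol too high.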